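`C[B:2](C)[C@@H:1]1[CH:8]=[CH:7][CH:9]=[C:4]1c1cccc(Cl)c1`

Two groups sit on neighbouring ring carbons here: a dimethylboryl group on C1 and, on C4, a phenyl ring with chlorine meta to its point of attachment, as drawn in `C[B:2](C)[C@@H:1]1[CH:8]=[CH:7][CH:9]=[C:4]1c1cccc(Cl)c1>>C[B:2](C)[C@:4]1(c2cccc(Cl)c2)[CH:1]=[CH:8][CH:7]=[CH:9]1`. The step drawn here, read from left to right, is a [1,5]-sigmatropic shift of a boryl group around a cyclopentadiene ring.

The ring of the reactant has five carbons: C1, C8, C7, C9 and C4. C1 is its one saturated member, and it carries the boron B2, one hydrogen and its two ring neighbours, C8 and C4. The other four ring carbons make up the diene, with double bonds C7-C8 and C4-C9 joined through the single bond C9-C7. C8, C7 and C9 each carry one hydrogen. C4 carries no hydrogen, and its third neighbour is the aryl ring. B2 carries two methyl groups and C1, and no atom in the molecule bears a formal charge.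

The boron changes carbon: B2-C1 breaks and B2-C4 forms. Around the ring the double bonds change place. C4-C9 drops to a single bond and C7-C8 drops to a single bond, while C1-C8 rises to a double bond and C9-C7 rises to a double bond. New in the product is the diene with its double bonds at C1-C8 and C9-C7, and a saturated C4 that bears the boron and the aryl ring. C1 keeps its hydrogen and is now a doubly bonded ring carbon.

Gas phase, electronic energies, barriers from the reactant at its lowest located minimum; the geometries come from B3LYP-D3(BJ)/def2-SVP. 10.5 kcal/mol at B3LYP/def2-SVP, 9.7 kcal/mol at B3LYP-D3(BJ)/def2-SVP: this step's barrier moves by -0.8 kcal/mol between the two. Of its class 44 steps are computed alike: for them that move has a median of +0.1 kcal/mol, and eight of ten lie between -0.9 kcal/mol and +0.8 kcal/mol: this step lies inside that span. A small median move, +0.1 kcal/mol: what counts on a next step of this class computed alike is the allowance, 1.0 kcal/mol around the barrier at B3LYP/def2-SVP with the median added: it held in eight of ten or more of these steps. For this step too the sum came within the allowance: 10.6 kcal/mol, 0.9 kcal/mol from its barrier at B3LYP-D3(BJ)/def2-SVP; without the median added the miss is 0.8 kcal/mol; this step is itself among the 44 steps counted.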